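The reactant `O=[C:2]1[CH2:5]/[C:7](=C/c2ccncc2)[O:9]1` has a four-membered ring closed through an ester link. In that ring C2 carries the carbonyl oxygen and is bonded to O9, C5 is a methylene group between C2 and C7, and C7 carries an exocyclic double bond to a carbon that bears the pyridyl ring. The step is drawn as `O=[C:2]1[CH2:5]/[C:7](=C/c2ccncc2)[O:9]1>>O=[C:2]=[O:9].C(c1ccncc1)=[C:7]=[CH2:5]`. As drawn, from left to right, this step is a loss of carbon dioxide from a 4-alkylidene beta-lactone to an allene. The ring bonds C5-C2 and O9-C7 break. C2-O9 rises to a double bond in carbon dioxide, and C5-C7 rises to a double bond in the allene, where C7 is the central carbon and C5 the methylene end.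

The forecaster reasoned that such a thermal process should be formally forbidden. It expected the ring to open unevenly, with the carbon-oxygen bond stretching first. It mistakenly thought that the exocyclic double bond would support a partial positive charge at C7, but such a charge would be vinylic, in an orbital at right angles to that π bond. The pyridyl ring was expected to offer only weak help. The forecaster assumed that carbon dioxide would take shape late and would give little compensation on the way up. For the overall energy, the forecaster reasoned that opening the small ring and forming carbon dioxide should pay back energy. It expected the cumulated allene and the lost carbon-oxygen single bond to cost energy. The forecaster concluded that the step should release energy on balance.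

For the numbers that come next, energies are given in electronic energy at ωB97M-V/def2-TZVP//B3LYP-D3(BJ)/def2-SVP in the gas phase, unless something else is named, and a barrier is counted from the reactant at its lowest located minimum. For this saddle point the calculation finds a barrier in electronic energy above the reactant at its lowest located minimum at ωB97M-V/def2-TZVP//B3LYP-D3(BJ)/def2-SVP in the gas phase that comes to 53.6 kcal/mol. The blind forecast of 42.0 kcal/mol for the barrier in electronic energy above the reactant at its lowest located minimum at ωB97M-V/def2-TZVP//B3LYP-D3(BJ)/def2-SVP in the gas phase was 11.6 kcal/mol too low.

The same saddle point can be quoted in other kinds of energy. Zero-point energy comes next, with a barrier in electronic energy with zero-point energy above the reactant at its lowest located minimum at ωB97M-V/def2-TZVP//B3LYP-D3(BJ)/def2-SVP in the gas phase that comes to 50.3 kcal/mol. The enthalpy of activation is the enthalpy difference between saddle point and reactant: the electronic difference plus the zero-point and thermal terms. The calculation then shows a barrier in enthalpy above the reactant at its lowest located minimum at ωB97M-V/def2-TZVP//B3LYP-D3(BJ)/def2-SVP in the gas phase that comes to 50.8 kcal/mol. Free energy brings a barrier in free energy (harmonic, 1 atm) above the reactant at its lowest located minimum at ωB97M-V/def2-TZVP//B3LYP-D3(BJ)/def2-SVP in the gas phase that comes to 49.2 kcal/mol. The other treatment of the low modes brings a barrier in free energy (low modes after Grimme, 1 atm) above the reactant at its lowest located minimum at ωB97M-V/def2-TZVP//B3LYP-D3(BJ)/def2-SVP in the gas phase that comes to 49.7 kcal/mol. The change of standard state gives a barrier in free energy (harmonic, 1 M) above the reactant at its lowest located minimum at ωB97M-V/def2-TZVP//B3LYP-D3(BJ)/def2-SVP in the gas phase that comes to 49.2 kcal/mol, and for the low modes it gives a barrier in free energy (low modes after Grimme, 1 M) above the reactant at its lowest located minimum at ωB97M-V/def2-TZVP//B3LYP-D3(BJ)/def2-SVP in the gas phase that comes to 49.7 kcal/mol.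

The level of theory is the other thing that varies here, on unchanged geometries. The barrier in electronic energy above the reactant at its lowest located minimum in the gas phase, always with the saddle point and the minima on both sides as optimised at B3LYP-D3(BJ)/def2-SVP, comes to 49.3 kcal/mol at B3LYP-D3(BJ)/def2-SVP, 48.7 kcal/mol at B3LYP-D3(BJ)/6-31G(d), 57.2 kcal/mol at M06-2X/6-31G(d), 56.8 kcal/mol at ωB97X-D/def2-SVP and 53.6 kcal/mol at ωB97M-V/def2-TZVP. Each of these can be compared with the level of the geometry. In the first comparison, set against B3LYP-D3(BJ)/def2-SVP, B3LYP-D3(BJ)/6-31G(d)//B3LYP-D3(BJ)/def2-SVP moves the barrier, counted from the reactant at its lowest located minimum, by 0.6 kcal/mol, which counts as about the same, both in electronic energy in the gas phase. In the second, set against B3LYP-D3(BJ)/def2-SVP, M06-2X/6-31G(d)//B3LYP-D3(BJ)/def2-SVP raises the barrier, counted from the reactant at its lowest located minimum, by 7.9 kcal/mol, both in electronic energy in the gas phase. In the third, set against B3LYP-D3(BJ)/def2-SVP, ωB97X-D/def2-SVP//B3LYP-D3(BJ)/def2-SVP raises the barrier, counted from the reactant at its lowest located minimum, by 7.5 kcal/mol, both in electronic energy in the gas phase.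

The path closes with a reaction energy in electronic energy between the minima at the two ends of the path at ωB97M-V/def2-TZVP//B3LYP-D3(BJ)/def2-SVP in the gas phase that comes to -1.1 kcal/mol. The geometry's own level has a reaction energy in electronic energy between the minima at the two ends of the path at B3LYP-D3(BJ)/def2-SVP in the gas phase that comes to -2.2 kcal/mol. The two sides, taken apart, have a reaction energy in electronic energy between the separate, relaxed molecules of the two sides at ωB97M-V/def2-TZVP//B3LYP-D3(BJ)/def2-SVP in the gas phase that comes to 0.7 kcal/mol. The blind forecast of -10.0 kcal/mol for the reaction energy in electronic energy between the separate, relaxed molecules of the two sides at ωB97M-V/def2-TZVP//B3LYP-D3(BJ)/def2-SVP in the gas phase was 10.7 kcal/mol too low.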